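How much does the barrier of this step change when I move to another level of theory?

Good question, and we start with the drawing, long before any energy: `Br[c:9]1o[cH:8][cH:7][cH:3]1.COC(=O)C[CH:1]=[O:6]>>COC(=O)C[C@@H:1]1[C@@:9]2(Br)O[C@H:8]([CH:7]=[CH:3]2)[O:6]1`. On the left stands a five-membered ring with one ring oxygen. C9 and C8 are the two carbons bonded to that oxygen. C9 carries the bromine, and C8 carries a hydrogen. The partner is an aldehyde: C1 carries a hydrogen and is double-bonded to O6, and one methylene group links C1 to the ester group.

Now compare the two sides. Two bonds form, C9-C1 and C8-O6. C1-O6 drops to a single bond. In the ring, C9-C3 and C7-C8 each drop to a single bond, and C3-C7 rises to a double bond. The step drawn here, read from left to right, is a hetero-Diels-Alder reaction of a diene with a heterodienophile. At the saddle point the reacting atoms form a ring of six atoms, and the shape is endo.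

The saddle point and the minima on both sides were optimised at B3LYP-D3(BJ)/def2-SVP. Every other level you will meet here is a single point on those geometries. That leaves three questions for us. How high is the barrier at the geometry's own level? What does each single point give? And how far does each one lie from the geometry's own level?

Unless something else is named, barriers are counted from the separated molecules and given in electronic energy, in the gas phase, at B3LYP-D3(BJ)/def2-SVP. For the geometry's own level, the calculation places this step at a 19.0 kcal/mol barrier above the separated molecules, in electronic energy at B3LYP-D3(BJ)/def2-SVP in the gas phase. Let us change the basis set alone, which brings us to a 17.7 kcal/mol barrier above the separated molecules, in electronic energy at B3LYP-D3(BJ)/6-31G(d)//B3LYP-D3(BJ)/def2-SVP in the gas phase. Now let us keep that basis set and change the functional, and the step has an 18.3 kcal/mol barrier above the separated molecules, in electronic energy at M06-2X/6-31G(d)//B3LYP-D3(BJ)/def2-SVP in the gas phase. The last single point changes both names, and there the step has a 19.1 kcal/mol barrier above the separated molecules, in electronic energy at PBE0-D3(BJ)/def2-TZVP//B3LYP-D3(BJ)/def2-SVP in the gas phase.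

Next, look at the two ends of the path, the starting molecules and the product. The geometry's own level assigns them a 1.4 kcal/mol reaction energy between the separate, relaxed molecules of the two sides, in electronic energy at B3LYP-D3(BJ)/def2-SVP in the gas phase. The single point with the new basis set gives a -0.8 kcal/mol reaction energy between the separate, relaxed molecules of the two sides, in electronic energy at B3LYP-D3(BJ)/6-31G(d)//B3LYP-D3(BJ)/def2-SVP in the gas phase. With the new functional on that basis set, the step has a -5.6 kcal/mol reaction energy between the separate, relaxed molecules of the two sides, in electronic energy at M06-2X/6-31G(d)//B3LYP-D3(BJ)/def2-SVP in the gas phase. The last single point gives a -2.3 kcal/mol reaction energy between the separate, relaxed molecules of the two sides, in electronic energy at PBE0-D3(BJ)/def2-TZVP//B3LYP-D3(BJ)/def2-SVP in the gas phase.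

Now for your own question: how far does each barrier lie from the geometry's own level? We take the levels in the same order. For the change of basis set, going from B3LYP-D3(BJ)/def2-SVP to B3LYP-D3(BJ)/6-31G(d)//B3LYP-D3(BJ)/def2-SVP, in electronic energy in the gas phase, lowers the barrier, counted from the separated molecules, by 1.3 kcal/mol. For the change of functional on that basis set, going from B3LYP-D3(BJ)/def2-SVP to M06-2X/6-31G(d)//B3LYP-D3(BJ)/def2-SVP, in electronic energy in the gas phase, moves the barrier, counted from the separated molecules, by 0.7 kcal/mol: the two values count as about the same. And for the last single point, going from B3LYP-D3(BJ)/def2-SVP to PBE0-D3(BJ)/def2-TZVP//B3LYP-D3(BJ)/def2-SVP, in electronic energy in the gas phase, moves the barrier, counted from the separated molecules, by 0.1 kcal/mol: the two values count as about the same.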